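Start with what the drawing shows, and with nothing beyond it: `Clc1cccc(C[C:2][F:6])c1.CC[SiH3:7]>>CC[SiH2:7][C@H:2](Cc1cccc(Cl)c1)[F:6]`. C2 has two neighbours alone, the fluorine F6 and a methylene group, and that methylene group leads on to a benzene ring with a chlorine in the meta position. Si7 carries an ethyl group, two further hydrogens and H7. Three bonds change as drawn: C2-Si7 forms, C2-H7 forms and Si7-H7 breaks. Si7 and H7 begin bonded to each other, and in the product each of them is bonded to C2. C2 then carries four different groups.

As drawn, from left to right, this step is an insertion of a singlet carbene into the Si-H bond of a hydrosilane.

So far this is a drawing, and a drawing carries no energy. What has to be known? How high does the saddle point of this step stand, counted from where, and in what kind of energy? Does that height stay put when another method is applied to the same structures? And where does the path end?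

A height means nothing until its terms are fixed. Here the level is ωB97M-V/def2-TZVP//B3LYP-D3(BJ)/def2-SVP in the gas phase, energies are told in electronic energy and a barrier is measured from the complex of the two partners, save where something else is named. On those terms, the calculation arrives at a barrier that comes to 2.1 kcal/mol above the complex of the two partners, in electronic energy at ωB97M-V/def2-TZVP//B3LYP-D3(BJ)/def2-SVP in the gas phase.

That is one number from one method. A sceptic asks next what the same structures return under other methods, with nothing optimised anew. One set of structures, the saddle point and the minima on both sides as optimised at B3LYP-D3(BJ)/def2-SVP, gives a barrier in electronic energy above the complex of the two partners in the gas phase of 1.3 kcal/mol at B3LYP-D3(BJ)/def2-SVP, 1.9 kcal/mol at M06-2X/6-31G(d), -0.4 kcal/mol at PBE0-D3(BJ)/def2-SVP, 2.4 kcal/mol at ωB97X-D/def2-TZVP and 2.1 kcal/mol at ωB97M-V/def2-TZVP.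

Five values side by side still leave a question open: what does each swap do, taken alone, against the method that produced the geometries? The answer has to be collected one swap at a time. For the first swap, in electronic energy in the gas phase, the change from B3LYP-D3(BJ)/def2-SVP to M06-2X/6-31G(d)//B3LYP-D3(BJ)/def2-SVP moves the barrier, counted from the complex of the two partners, by 0.6 kcal/mol: the two values count as about the same. For the second, in electronic energy in the gas phase, the change from B3LYP-D3(BJ)/def2-SVP to PBE0-D3(BJ)/def2-SVP//B3LYP-D3(BJ)/def2-SVP lowers the barrier, counted from the complex of the two partners, by 1.7 kcal/mol. For the third, in electronic energy in the gas phase, the change from B3LYP-D3(BJ)/def2-SVP to ωB97X-D/def2-TZVP//B3LYP-D3(BJ)/def2-SVP raises the barrier, counted from the complex of the two partners, by 1.1 kcal/mol.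

One question remains, and it concerns the far side of the saddle point, where C2 holds both Si7 and H7. The path shows a reaction energy of -76.4 kcal/mol between the minima at the two ends of the path, in electronic energy at ωB97M-V/def2-TZVP//B3LYP-D3(BJ)/def2-SVP in the gas phase. The same structures give a reaction energy of -77.9 kcal/mol between the minima at the two ends of the path, in electronic energy at B3LYP-D3(BJ)/def2-SVP in the gas phase.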